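`C/[N:8]=[N+:7](\C)[N-:3]c1cccc(Cl)c1.C[C:1]#[CH:2]>>C[N:8]1[N:7](C)[N:3](c2cccc(Cl)c2)[C:1](C)=[CH:2]1`

`C/[N:8]=[N+:7](\C)[N-:3]c1cccc(Cl)c1.FC(F)(F)[C:1]#[CH:2]>>C[N:8]1[N:7](C)[N:3](c2cccc(Cl)c2)[C:1](C(F)(F)F)=[CH:2]1`

One class holds both reactions shown: taken from left to right as drawn, either one is a 1,3-dipolar cycloaddition of an azimine to an alkyne.

The azimine is the same in both reactions: a chain of three nitrogen atoms, N8, N7 and N3. N8 and N7 each carry a methyl group and are joined by a double bond, with a formal positive charge on N7; N3 carries a formal negative charge and a phenyl ring with chlorine at the meta position. On the left-hand side this azimine stands beside a terminal alkyne, with a triple bond between C1 and C2 and a hydrogen on C2. The right-hand side of each reaction is one molecule, a neutral five-membered ring of N8, N7, N3, C1 and C2. It has two bonds that the left-hand side lacks: N8-C2 forms, and N3-C1 forms. N8-N7 drops to a single bond, and the C2-C1 triple bond drops to a double bond; neither pair of atoms comes apart, and the formal charges on N7 and N3 are gone. The one group that is changed is the substituent on C1: a methyl group in the methyl member, a trifluoromethyl group in the trifluoromethyl member. On the left-hand side it sits directly on the alkyne carbon C1, an atom whose bonds change; on the right-hand side it sits on the same atom, now a ring carbon bonded to N3 and doubly bonded to C2.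

The four numbers rest on the structures optimised in the gas phase; a difference of 1.0 kcal/mol or less is too close to call; above that, the lower reaction energy is the more negative or less positive one; what is compared throughout is the electronic reaction energy at B3LYP-D3(BJ)/def2-SVP; either member's reaction energy is a difference between the separate, relaxed molecules of the two sides: right-hand side less left-hand side. Taken in the gas phase, the reaction energy is -64.0 kcal/mol in the methyl member's case and -60.3 kcal/mol in the trifluoromethyl member's: a difference of 3.7 kcal/mol, and the methyl member lies lower. In a conductor-like polarizable continuum model of toluene the methyl member shows a reaction energy of -59.1 kcal/mol, the trifluoromethyl member one of -57.7 kcal/mol; the methyl member's reaction energy is the lower of the two, by 1.4 kcal/mol. Subtracting the methyl member's reaction energy from the trifluoromethyl member's gives the energy of a formal exchange: the trifluoromethyl member's reaction forwards, the methyl member's backwards. The shifts from the gas phase to the conductor-like model of toluene are +4.9 kcal/mol (the methyl member) and +2.6 kcal/mol (the trifluoromethyl member); the difference between the two changes by 2.3 kcal/mol, from +3.7 kcal/mol to +1.4 kcal/mol. For 570 pairs from 377 reactions of the class, a pair's difference changes by a median of 0.8 kcal/mol, against 3.7 kcal/mol for a reaction energy alone, both as sizes; in eight pairs out of ten the change is 1.7 kcal/mol or less; of 447 pairs with a lower member in the gas phase, that member is still the lower in the conductor-like model of toluene in 423, the other one in none, and the call is too close in 24; that count includes this pair. Looking ahead to the next pair of this class, take the difference in the conductor-like model of toluene to be its value in the gas phase: within 1.7 kcal/mol of that value eight times out of ten; the ranking is kept in 423 of 447 ranked pairs; for a single reaction energy the median shift is 3.7 kcal/mol, two times the difference's 0.8 kcal/mol or more; the accuracy of the continuum model is not what these counts test. This pair: a change of 2.3 kcal/mol in the difference, outside the 1.7 kcal/mol that covers eight pairs in ten; the methyl member stays the lower member, in the gas phase and in the conductor-like model of toluene.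

How often such an estimate holds was counted on some computed cases of the class; for further cases it may hold less often.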